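Which bonds have to be made and broken among the labelled atoms of `O=[C:7]1[O:4][CH2:9][C@@H:8]1O>>O[CH:8]=[CH2:9].O=[C:7]=[O:4]`?

The steps classed with this one are steps that start from one molecule, taken from two public data sets and computed anew; they share one pattern of bonds with it: a carbon-carbon bond breaks, a carbon-oxygen bond breaks, a carbon-carbon single bond becomes a double bond and a carbon-oxygen single bond becomes a double bond. The sorting looks at the changing bonds and at which of them share an atom, at nothing beyond in the molecule; the members hold up to 9 non-hydrogen atoms.

Here the two bonds that break are C8-C7 and C9-O4, and both lie in the one ring of the reactant. C8-C9 rises to a double bond, and O4-C7 rises to a double bond. No pair of atoms that starts unbonded ends up bonded.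

What is the starting molecule? It is a lactone whose ring holds four atoms, read round as C7, O4, C9 and C8.

What sits at the reacting atoms? C7 is the carbonyl carbon of the lactone: beyond its two ring bonds it carries a doubly bonded oxygen that bears no label. O4 is the ring oxygen, bonded to C7 and C9 alone. C9 is a methylene carbon with two hydrogens. C8 is a stereocentre, carrying one hydrogen and a hydroxyl group.

What comes out? Two molecules do. One is vinyl alcohol, whose new double bond joins C8, with its hydroxyl group and one hydrogen, to C9, a methylene end. The other is carbon dioxide, in which C7 bears two doubly bonded oxygens, one of them O4.

What do the reacting atoms form at the saddle point? There C7, O4, C9 and C8 form a ring of four atoms.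

Measured from the minimum at the reactant end of the path, the two barriers share one level, B3LYP-D3(BJ)/def2-SVP, which also gave geometries and harmonic frequencies; the gas counts as ideal, 1 atm, 298.15 K; in this class one molecule passes through the saddle point. A Gibbs free energy of activation adds to the electronic barrier the changes in zero-point energy, thermal enthalpy and, times minus the temperature, entropy. This step's barrier: 38.4 kcal/mol in electronic energy, 35.6 kcal/mol in free energy; the correction is -2.8 kcal/mol. The entropy term alone comes to -0.2 kcal/mol: a single molecule keeps its translation and nearly all its rotation on the way to the saddle point. Counted over 90 of the class's steps, the correction has a median of -3.5 kcal/mol; the middle four fifths reach from -4.6 kcal/mol to -2.7 kcal/mol; the step told here lies inside that range. The rule to carry over: electronic barrier less 3.5 kcal/mol gives the barrier in free energy, within 1.1 kcal/mol for at least four in five counted steps. The rule's answer for this step is 34.9 kcal/mol, the calculated barrier 35.6 kcal/mol; they part by 0.7 kcal/mol: inside the margin.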